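Question: for the rearrangement `Fc1cccc([C@@H:1]([CH2:8][CH:5]=[CH2:4])[CH:6]=[CH2:3])c1>>Fc1cccc(/[CH:1]=[CH:6]\[CH2:3][CH2:4][CH:5]=[CH2:8])c1`, say which bonds change, where along the path the transition state lies, and how high the barrier is.

Start with what is drawn. In the reactant `Fc1cccc([C@@H:1]([CH2:8][CH:5]=[CH2:4])[CH:6]=[CH2:3])c1` the carbon C1 carries three carbon groups: the fluorophenyl ring, the vinyl group made of C6 and C3, and the methylene C8. That methylene leads on to a second vinyl group, made of C5 and C4. The fluorine sits on the ring and is attached to none of the reacting atoms. The two terminal methylene ends, C3 and C4, are unbonded in the reactant. In the product `Fc1cccc(/[CH:1]=[CH:6]\[CH2:3][CH2:4][CH:5]=[CH2:8])c1` they are joined.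

The list of changes can be read from the two drawings. C4-C3 forms. C8-C1 breaks. C1-C6 rises to a double bond, now next to the ring, and C5-C8 rises to a double bond at the chain end. C6-C3 drops to a single bond, and C4-C5 drops to a single bond. The reacting atoms form a ring of six atoms at the transition state, and its shape is a chair.

What would one expect from the structures alone? The forecaster reasoned that electrons move around a closed loop of six atoms, so that no intermediate should appear and the path should run in one stage. The forecaster argued that the aryl group on C1 would support radical-like character developing at that carbon, so that the breaking of C8-C1 should run ahead of the making of C4-C3. The forecaster thought that conjugation of the ring with the new double bond would make the step exothermic, which should pull the transition state toward the reactant side. It reasoned that the cyclic nature of the transition state would nevertheless keep it in the middle, and the guess was central. For the barrier, the forecaster assumed that the aryl group would bring help relative to the unsubstituted diene. It thought that the pseudo-axial place required by the cis alkene would take part of that help back.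

Now the path itself, from the reactant end. Two conventions come first: by bond order is meant the Wiberg bond order in the IAO basis, and barriers are counted from the minimum at the reactant end of the path; unless something else is named they are given in electronic energy, in the gas phase, at B3LYP-D3(BJ)/def2-SVP. The thing to look at near the start of the stretch is the distance between the two methylene ends and the bond from C1 to the methylene: at 1% of the stretch of the path in which the bonds change the electronic energy at B3LYP-D3(BJ)/def2-SVP in the gas phase is 11.1 kcal/mol above the minimum at the reactant end of the path, with C4-C3 at 2.66 Å (bond order 0.05), C8-C1 at 1.61 Å (0.91). Where is the top? The transition state lies at 50% of the stretch of the path in which the bonds change. On its position, the blind forecast that the transition state would be central holds: judged by how far the bond changes have come, the transition state is central. The calculation finds a barrier in electronic energy above the minimum at the reactant end of the path at B3LYP-D3(BJ)/def2-SVP in the gas phase that comes to 30.4 kcal/mol. The second level, on the same geometry, gives a barrier in electronic energy above the minimum at the reactant end of the path at ωB97M-V/def2-TZVP//B3LYP-D3(BJ)/def2-SVP in the gas phase that comes to 38.0 kcal/mol. As to the height, the blind forecast of 32.0 kcal/mol for the barrier in electronic energy above the minimum at the reactant end of the path at B3LYP-D3(BJ)/def2-SVP in the gas phase was 1.6 kcal/mol too high, which counts as a hit.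

Next, look at the same two distances at the far end of the stretch: at 99% of the stretch of the path in which the bonds change the electronic energy at B3LYP-D3(BJ)/def2-SVP in the gas phase is 8.3 kcal/mol above the minimum at the reactant end of the path, with C4-C3 at 1.61 Å (bond order 0.93), C8-C1 at 2.60 Å (0.05). The blind forecast that the path would run in one stage holds: the path has a single stage. Concerning the sequence of the two sigma bonds, the forecast that C8-C1 would change before C4-C3 along the path stays open: the calculation does not settle it.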